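For the reaction `C[Si](C)(C)[N:2]=[N+:7]=[N-:1].CS[C:4]#[CH:3]>>CS[c:4]1[n:2]([Si](C)(C)C)[n:7][n:1][cH:3]1`, which bonds change between which atoms, and what barrier belongs to the step?

The azide is a chain of three nitrogens, N2, N7 and N1. A trimethylsilyl group sits on N2, joined through silicon by a single bond, while N1 at the other end of the chain bears no substituent. N7, in the middle, carries the formal positive charge, and N1 carries the formal negative charge. The alkyne has two different ends as well: a methylthio group sits on C4, joined through sulfur, and C3 bears one hydrogen.

As drawn, from left to right, this step is a 1,3-dipolar cycloaddition of an azide to an alkyne.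

Two bonds form in this step. N2-C4 joins the silylated nitrogen to the carbon that bears sulfur, and N1-C3 joins the unsubstituted nitrogen to the carbon that bears hydrogen. No bond breaks outright. N2-N7 and N7-N1 are each drawn double in the azide, C4-C3 is drawn triple in the alkyne, and all three stand as ring bonds on the product side. The bond from N2 to silicon and the bond from C4 to sulfur are untouched by the step. At the saddle point the reacting atoms form a ring of five atoms.

The product is a neutral triazole, with a new ring of three nitrogens and two carbons in the sequence N2, N7, N1, C3, C4. In it N2 bears the trimethylsilyl group, the neighbouring C4 bears the methylthio group, C3 bears its hydrogen, and N7 and N1 bear no substituent.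

The geometries come from B3LYP-D3(BJ)/def2-SVP; the barriers, electronic energies in the gas phase, count from the separated molecules.

This step's barrier is 14.0 kcal/mol at B3LYP-D3(BJ)/def2-SVP and 18.6 kcal/mol at B3LYP-D3(BJ)/def2-TZVP: it moves by +4.6 kcal/mol.

Of its class 131 steps are computed alike: for them that move has a median of +3.6 kcal/mol, and eight of ten lie between +3.0 kcal/mol and +4.9 kcal/mol: this step lies inside that span.

For a next step of this class computed alike: add the class's median to the barrier at B3LYP-D3(BJ)/def2-SVP and allow for 1.3 kcal/mol: in eight of ten or more of these steps the sum lay that near the barrier at B3LYP-D3(BJ)/def2-TZVP.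

For this step the sum is 17.6 kcal/mol and the barrier at B3LYP-D3(BJ)/def2-TZVP 18.6 kcal/mol: 1.0 kcal/mol apart, within the allowance; taken as it is, the barrier at B3LYP-D3(BJ)/def2-SVP misses that at B3LYP-D3(BJ)/def2-TZVP by 4.6 kcal/mol; this step is one of the 131 steps counted.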